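`C[C:5](=[CH2:3])[C:8](F)=[CH2:2].FC(F)(F)[CH:6]=[O:9]>>C[C:5]1=[C:8](F)[CH2:2][C@H:6](C(F)(F)F)[O:9][CH2:3]1`

`C[C:5](=[CH2:3])[C:8](F)=[CH2:2].C[CH:6]=[O:9]>>C[C:5]1=[C:8](F)[CH2:2][C@H:6](C)[O:9][CH2:3]1`

Read from left to right, both reactions drawn here are of one class: each is a hetero-Diels-Alder reaction of a diene with a heterodienophile.

The trifluoromethyl member and the methyl member start from one and the same diene and share every reacting atom. The diene is a four-carbon chain, C3, C5, C8, C2, with double bonds C5-C3 and C2-C8 at its two ends; C5 carries a methyl group and C8 a fluorine atom, in both reactions. The partner is an aldehyde, with C6 as its carbonyl carbon and O9 as its carbonyl oxygen. Two bonds form: C2-C6 joins one end of the diene to the aldehyde carbon, and C3-O9 joins the other end to the aldehyde oxygen. C6-O9, C5-C3 and C2-C8 each drop to a single bond, and C8-C5 rises to a double bond. The one group that is changed sits on C6, an atom that gains a bond: the trifluoromethyl member has a trifluoromethyl group there, the methyl member a methyl group. The products are six-membered rings of O9, C3, C5, C8, C2 and C6, each a cyclic ether with a carbon-carbon double bond between C5 and C8, fluorine on C8 and the varied group on C6, next to the ring oxygen.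

Each structure is the one optimised at B3LYP-D3(BJ)/def2-SVP, whatever the level of its energy; a barrier means, for both members, the height above the separated molecules; no lower barrier is named where the two lie within 1.0 kcal/mol; the numbers compared are electronic energies in the gas phase. At M06-2X/def2-TZVP one finds a barrier of 16.1 kcal/mol for the trifluoromethyl member and of 26.1 kcal/mol for the methyl member; the gap is 10.0 kcal/mol, and the lower barrier is the trifluoromethyl member's. At ωB97M-V/def2-TZVP, the trifluoromethyl member has a barrier of 15.7 kcal/mol and the methyl member one of 26.0 kcal/mol: the trifluoromethyl member has the lower one, by 10.3 kcal/mol. Going from M06-2X/def2-TZVP to ωB97M-V/def2-TZVP, the barrier of the trifluoromethyl member moves by -0.4 kcal/mol, that of the methyl member by -0.1 kcal/mol; the methyl member's barrier less the trifluoromethyl member's makes a gap of +10.0 kcal/mol before the change and of +10.3 kcal/mol after, a move of 0.3 kcal/mol. Over 527 counted pairs, made of 530 reactions of this class, the median size of a barrier's move is 0.5 kcal/mol, that of a gap's move 0.2 kcal/mol; 0.4 kcal/mol or less holds for eight of ten gaps; where the gap is called at M06-2X/def2-TZVP, in 379 pairs, the order holds at ωB97M-V/def2-TZVP in 361, turns in none and is too close to call in 18; this pair is one of those counted. Turning to a further pair of the class, the gap at M06-2X/def2-TZVP carries over to ωB97M-V/def2-TZVP as it is, within 0.4 kcal/mol in eight cases of ten; against a gap's 0.2 kcal/mol, a barrier's own median move is 0.5 kcal/mol: twice as much or more; what is counted is how the change of level carries through a pair, not the error of either level. This pair's own move of the gap, 0.3 kcal/mol, lies within the 0.4 kcal/mol of eight in ten; the trifluoromethyl member has the lower barrier at M06-2X/def2-TZVP and at ωB97M-V/def2-TZVP alike: the order holds.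

How often such an estimate holds was counted on some computed cases of the class; for further cases it may hold less often.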